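The step `C[Si](C)(C)/[CH:5]=[CH:3]/[CH:11]=[CH:1]\[CH:4]=[CH:8]/[CH:9]=[CH2:6]>>C[Si](C)(C)[C@@H:5]1[CH2:6]\[CH:9]=[CH:8]/[CH:4]=[CH:1]\[CH:11]=[CH:3]/1` has one new bond to make, C6-C5, which joins the methylene end of the chain to the carbon that bears the trimethylsilyl group. As drawn, no bond breaks outright. C6-C9, C8-C4, C1-C11 and C3-C5 each drop to a single bond, and C9-C8, C4-C1 and C11-C3 each rise to a double bond. The product `C[Si](C)(C)[C@H:5]1\[CH:3]=[CH:11]/[CH:1]=[CH:4]\[CH:8]=[CH:9]/[CH2:6]1` carries a ring of eight carbon atoms with three double bonds, and the silyl group stays on C5. As drawn, from left to right, this step is an 8 pi electrocyclic ring closure of an octatetraene. The overall barrier would be counted from the lowest conformer of the tetraene; the reactant end of the computed path is a coiled form of the chain that lies above that conformer, so a height counted from that end is smaller and is not the overall barrier of the reaction.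

Several questions stand open. How high is the saddle point? What happens to that height when the kind of energy changes? What do other levels make of the same structures, and what does a continuum medium do to the height? A first answer needs a convention: the level is ωB97M-V/def2-TZVP//B3LYP-D3(BJ)/def2-SVP in the gas phase, the energies are given in electronic energy and a barrier is counted from the minimum at the reactant end of the path, unless something else is named. The saddle point of the step lies at a 4.9 kcal/mol barrier above the minimum at the reactant end of the path, in electronic energy at ωB97M-V/def2-TZVP//B3LYP-D3(BJ)/def2-SVP in the gas phase.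

That height is bare electronic energy, and the other kinds of energy start from it. Zero-point energy is the vibrational energy that a molecule retains even in its lowest vibrational state. With that term included, the calculation gives a 5.1 kcal/mol barrier above the minimum at the reactant end of the path, in electronic energy with zero-point energy at ωB97M-V/def2-TZVP//B3LYP-D3(BJ)/def2-SVP in the gas phase. Enthalpy brings a 4.4 kcal/mol barrier above the minimum at the reactant end of the path, in enthalpy at ωB97M-V/def2-TZVP//B3LYP-D3(BJ)/def2-SVP in the gas phase. Free energy comes out as a 6.2 kcal/mol barrier above the minimum at the reactant end of the path, in free energy (harmonic, 1 atm) at ωB97M-V/def2-TZVP//B3LYP-D3(BJ)/def2-SVP in the gas phase. With the low modes treated apart, the figure is a 5.9 kcal/mol barrier above the minimum at the reactant end of the path, in free energy (low modes after Grimme, 1 atm) at ωB97M-V/def2-TZVP//B3LYP-D3(BJ)/def2-SVP in the gas phase. The other standard state gives a 6.2 kcal/mol barrier above the minimum at the reactant end of the path, in free energy (harmonic, 1 M) at ωB97M-V/def2-TZVP//B3LYP-D3(BJ)/def2-SVP in the gas phase.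

What do other levels give for the same geometries? One set of structures, the saddle point and the minima on both sides as optimised at B3LYP-D3(BJ)/def2-SVP, gives a barrier in electronic energy above the minimum at the reactant end of the path in the gas phase of 1.5 kcal/mol at B3LYP-D3(BJ)/def2-SVP, 1.5 kcal/mol at B3LYP-D3(BJ)/6-31G(d), 2.0 kcal/mol at B3LYP-D3(BJ)/def2-TZVP, 4.1 kcal/mol at M06-2X/def2-TZVP and 4.9 kcal/mol at ωB97M-V/def2-TZVP.

Continuum media come last. The barrier, counted from the minimum at the reactant end of the path, moves by 0.2 kcal/mol on the way from the gas phase into the SMD (solvation model based on density) continuum model of acetonitrile, at B3LYP-D3(BJ)/def2-SVP, in electronic energy: the two values count as about the same.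

Where does the step lead? The step has a reaction energy that comes to -21.6 kcal/mol between the minima at the two ends of the path, in electronic energy at ωB97M-V/def2-TZVP//B3LYP-D3(BJ)/def2-SVP in the gas phase.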